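`C[N+:9]([BH-:6](c1ccco1)c1ccco1)=[CH2:2]`

The bonds to be made and broken meet at H6 in `C[N+:9]([BH-:6](c1ccco1)c1ccco1)=[CH2:2]>>C[N:9]([B:6](c1ccco1)c1ccco1)[CH3:2]`: H6-C2 forms and B6-H6 breaks, the hydrogen H6 passing from boron B6 to carbon C2, and C2-N9 drops to a single bond. The reactant is a single molecule, neutral overall, with a formal positive charge on N9 and a formal negative charge on the neighbouring B6. N9 bears three groups: a methyl group, the methylene carbon C2, to which it is drawn with a double bond, and B6, to which it is drawn with a single bond. B6 has four bonds: besides N9 and H6 it carries two furan rings, each attached through the ring carbon next to the ring oxygen. C2 carries two hydrogens and is otherwise bonded only to N9. B6 and C2 are both bonded to N9, and the shift takes place between these two atoms, two bonds apart. In the product, C2 is a second methyl group on N9, B6 has three bonds and no hydrogen, and the formal charges on N9 and B6 are gone.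

The numbers of 57 reactions of our own computing, each, as drawn, a hydride shift from boron to carbon in the Lewis adduct of a borane and an imine, stand together on a card (a summary in numbers, counted over reactions of one class) of this reaction's class; without exception they start from the adduct of borane, dimethylborane, or another borane with a hydrogen on boron, and the N-methylimine of cyclobutanone, an imine of formaldehyde, an imine of acetone, or an N-methyl ketimine with two identical carbon groups on the imine carbon, and have their barrier counted from that adduct, not from the free reactants. The level is ωB97M-V/def2-TZVP//B3LYP-D3(BJ)/def2-SVP in the gas phase, the energies are electronic, and a barrier counts from the minimum at the reactant end of the path. The card's median barrier is 25.1 kcal/mol, and eight of ten of its barriers lie between 20.9 kcal/mol and 28.8 kcal/mol. As an estimate for a member left out, the median of the others has a mean absolute error of 2.6 kcal/mol; for 49% of the members it lies within two kcal/mol. Estimated from the other members alone, this reaction's barrier is 25.0 kcal/mol. Calculated, this reaction's barrier is 29.9 kcal/mol. The range of eight in ten of the card's barriers has this one over its upper end. The estimate came out 4.9 kcal/mol too low, a miss larger than the card's mean error of 2.6 kcal/mol. At the saddle point, for H6-C2 eight of ten of the card's reactions have 1.88 Å to 1.99 Å, the card estimates 1.93 Å, and the calculation gives 1.89 Å; for B6-H6 eight of ten of the card's reactions have 1.25 Å to 1.27 Å, the card estimates 1.26 Å, and the calculation gives 1.27 Å.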